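We write the step out in full, `[CH:2]#[N+:4][O-:8].CS[C:3]1=[CH:9]C(=O)CCC1>>CS[C@:3]12CCCC(=O)[C@H:9]1[O:8][N:4]=[CH:2]2`, and begin with the bonds: C2-C3 and O8-C9 have to be made, and the drawing shows no bond broken outright. C3-C9 drops to a single bond, and C2-N4 is drawn triple on the left and double on the right. The step drawn here, read from left to right, is a 1,3-dipolar cycloaddition of a nitrile oxide to an alkene.

Let us read the partners. C3 carries the sulfur of the methylthio group and belongs to the six-membered ring; C9 carries a hydrogen and stands next to the carbonyl carbon of that ring. On the right, a new five-membered ring holds C2, N4, O8, C9 and C3, and it shares C3-C9 with the six-membered ring. At the saddle point the reacting atoms form a ring of five atoms.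

That saddle point and the minima on both sides were optimised at B3LYP-D3(BJ)/def2-SVP, and every other level we come to is a single point on those structures. How high is the barrier at the level of the optimisation, and what is the energy of the whole step? And how far do those numbers differ from level to level? The setting, unless another is named: electronic energy, B3LYP-D3(BJ)/def2-SVP, the gas phase, with a barrier measured from the separated molecules. For the climb, the calculation finds a barrier of 18.3 kcal/mol at B3LYP-D3(BJ)/def2-SVP in the gas phase, in electronic energy, above the separated molecules. For the whole step, the optimised structures give a -28.8 kcal/mol reaction energy at B3LYP-D3(BJ)/def2-SVP in the gas phase, in electronic energy, between the separate, relaxed molecules of the two sides.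

We stay with the basis set of the optimisation and change the functional, to PBE0-D3(BJ)/def2-SVP. What does the saddle point cost there? This single point yields a barrier of 18.1 kcal/mol at PBE0-D3(BJ)/def2-SVP//B3LYP-D3(BJ)/def2-SVP in the gas phase, in electronic energy, above the separated molecules. The step as a whole carries a -35.2 kcal/mol reaction energy at PBE0-D3(BJ)/def2-SVP//B3LYP-D3(BJ)/def2-SVP in the gas phase, in electronic energy, between the separate, relaxed molecules of the two sides. From B3LYP-D3(BJ)/def2-SVP to PBE0-D3(BJ)/def2-SVP//B3LYP-D3(BJ)/def2-SVP the barrier, counted from the separated molecules, moves by 0.2 kcal/mol: the two values count as about the same; both barriers are in electronic energy in the gas phase.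

Next on the board is M06-2X/6-311+G(d,p), with another functional and another basis set. How high is the barrier now? Computed on the same structures, the saddle point stands at a barrier of 23.4 kcal/mol at M06-2X/6-311+G(d,p)//B3LYP-D3(BJ)/def2-SVP in the gas phase, in electronic energy, above the separated molecules. For the whole step we write down a -35.9 kcal/mol reaction energy at M06-2X/6-311+G(d,p)//B3LYP-D3(BJ)/def2-SVP in the gas phase, in electronic energy, between the separate, relaxed molecules of the two sides. From B3LYP-D3(BJ)/def2-SVP to M06-2X/6-311+G(d,p)//B3LYP-D3(BJ)/def2-SVP the barrier, counted from the separated molecules, rises by 5.1 kcal/mol; both barriers are in electronic energy in the gas phase.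

We keep that functional and take a second basis set, which makes M06-2X/def2-TZVP. What stands on the board for this pair? The saddle point now comes with a barrier of 26.5 kcal/mol at M06-2X/def2-TZVP//B3LYP-D3(BJ)/def2-SVP in the gas phase, in electronic energy, above the separated molecules. Beside it we write a -32.3 kcal/mol reaction energy at M06-2X/def2-TZVP//B3LYP-D3(BJ)/def2-SVP in the gas phase, in electronic energy, between the separate, relaxed molecules of the two sides. From B3LYP-D3(BJ)/def2-SVP to M06-2X/def2-TZVP//B3LYP-D3(BJ)/def2-SVP the barrier, counted from the separated molecules, rises by 8.2 kcal/mol; both barriers are in electronic energy in the gas phase.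

One level remains, ωB97M-V/def2-TZVP, and we ask the same two questions of it. The calculation has a barrier of 23.0 kcal/mol at ωB97M-V/def2-TZVP//B3LYP-D3(BJ)/def2-SVP in the gas phase, in electronic energy, above the separated molecules. For the whole step there is a -36.3 kcal/mol reaction energy at ωB97M-V/def2-TZVP//B3LYP-D3(BJ)/def2-SVP in the gas phase, in electronic energy, between the separate, relaxed molecules of the two sides. From B3LYP-D3(BJ)/def2-SVP to ωB97M-V/def2-TZVP//B3LYP-D3(BJ)/def2-SVP the barrier, counted from the separated molecules, rises by 4.7 kcal/mol; both barriers are in electronic energy in the gas phase.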